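A: The step as drawn: `CC(=CCOc1cc(ccc1Cl)Nc1n[c:7]([Cl:1])nc(C)n1)C.n1ccc[n-:6]1>>c1cc(cc(c1Cl)OCC=C(C)C)Nc1n[c:7](-[n:6]2cccn2)nc(n1)C.[Cl-:1]`. The forecaster reasoned that the three ring nitrogens would pull density from C7 and leave it a strong electrophile.

B: What happens here is an attack by an anionic nucleophile at an aromatic carbon that carries a halogen.

A: Then read the drawing with me. C7 sits in a six-membered ring of three nitrogens and three carbons, and it carries Cl1. The pyrazolide brings its anionic N6. C7-N6 forms and C7-Cl1 breaks.

B: What did the forecaster make of the chlorine?

A: The forecaster judged chloride to be a good leaving group with a weak bond to carbon. It expected a single concerted displacement.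

B: So what should the transition state look like?

A: Nitrogen and chlorine should both be partly bonded to C7 there. The forecaster expected the carbon-chlorine bond to be stretched from its length in the reactant. It expected the forming bond to stay well above its final length.

B: And how high a climb did it picture?

A: The forecaster pictured the anion strongly bound to the substrate before reaction. It reasoned that leaving that stabilisation would cost energy. It thought the activated ring and the good leaving group would keep the barrier down.

B: Now the calculation. What stands behind its numbers?

A: The neural network potential OrbMol v2 supplied both energies and geometries. Barriers count from the partners' complex, as gas-phase free energy (Grimme's treatment of low modes, 1 atm and 298 K).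

B: How do the two sides compare?

A: Overall the step comes with a reaction energy of -32.7 kcal/mol, from start to end of the path, where the products stay together as one complex.

B: And the climb?

A: The calculation gives an 8.8 kcal/mol barrier. The blind guess of 10.0 kcal/mol for the barrier was 1.2 kcal/mol too high. The start is one located arrangement of the partners, in one conformer, which need not be the lowest.

B: Turn to the saddle point. What do its descriptors mean here?

A: Bond orders (Wiberg) and charges stem from GFN2-xTB.

B: Which way has charge gone between the partners?

A: The pyrazolide has given up electron density at the saddle point, and the substrate has taken up electron density at the transition state.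

B: What about the new bond, C7-N6?

A: The saddle point has a bond order of 0.28 for C7-N6 at the saddle point. On the product side the calculation yields C7-N6 at 1.41 Å in the path's last minimum. The optimised saddle point has a C7-N6 separation of 2.19 Å at the saddle. The forecast of 1.85 Å for C7-N6 lay 0.34 Å too short.

B: And the bond to chlorine, C7-Cl1?

A: Here the saddle point has a bond order of 0.95 for C7-Cl1. The reactant side shows C7-Cl1 measuring 1.75 Å at the path's reactant end. The saddle point shows a C7-Cl1 separation of 1.75 Å at the saddle. The forecast of 2.00 Å for C7-Cl1 turned out 0.25 Å too long. The potential imitates ωB97M-V/def2-TZVPD. The energy of the saddle point was lowered by three tenths of a kcal/mol, to match DFT on like steps.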